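`C=C/[CH:6]=[N+:8](/C)[O-:2].N#C/[CH:3]=[CH:1]\C#N`

What does "the barrier" of this step amount to, once the kind of energy, the level and the medium are named? The bonds change in a ring of five atoms, C6, N8, O2, C1 and C3, drawn from the two molecules of `C=C/[CH:6]=[N+:8](/C)[O-:2].N#C/[CH:3]=[CH:1]\C#N>>C=C[C@@H:6]1[N:8](C)[O:2][C@H:1](C#N)[C@@H:3]1C#N`. As drawn, from left to right, this step is a 1,3-dipolar cycloaddition of a nitrone to an alkene. Cyano groups stand on C1 and C3, a vinyl group stands on C6, and a methyl group stands on N8. Two bonds form, C6-C3 and O2-C1. C6-N8 drops to a single bond, and C3-C1 drops to a single bond. The saddle point in question is the exo one, with cyano as the reference group.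

How high is this saddle point? How far does its height move with the kind of energy, with the level and with the medium? Unless something else is named, an energy here is an electronic energy at ωB97M-V/def2-TZVP on geometries from B3LYP-D3(BJ)/def2-SVP in the gas phase and a barrier is counted from the separated molecules. The calculation gives an 8.8 kcal/mol barrier at ωB97M-V/def2-TZVP//B3LYP-D3(BJ)/def2-SVP in the gas phase, in electronic energy, above the separated molecules.

The kinds of energy come first. Next in line stands a 9.9 kcal/mol barrier at ωB97M-V/def2-TZVP//B3LYP-D3(BJ)/def2-SVP in the gas phase, in electronic energy with zero-point energy, above the separated molecules. The enthalpy of activation is the heat content of the saddle point minus that of the separated molecules, with vibrational and thermal terms included on each side. For this quantity the step has a 9.3 kcal/mol barrier at ωB97M-V/def2-TZVP//B3LYP-D3(BJ)/def2-SVP in the gas phase, in enthalpy, above the separated molecules. Free energy comes next, with a 22.9 kcal/mol barrier at ωB97M-V/def2-TZVP//B3LYP-D3(BJ)/def2-SVP in the gas phase, in free energy (harmonic, 1 atm), above the separated molecules. The treatment of the low modes is a further choice, and it yields a 23.3 kcal/mol barrier at ωB97M-V/def2-TZVP//B3LYP-D3(BJ)/def2-SVP in the gas phase, in free energy (low modes after Grimme, 1 atm), above the separated molecules. The standard state is the final choice: one treatment has a 21.0 kcal/mol barrier at ωB97M-V/def2-TZVP//B3LYP-D3(BJ)/def2-SVP in the gas phase, in free energy (harmonic, 1 M), above the separated molecules, and the other has a 21.4 kcal/mol barrier at ωB97M-V/def2-TZVP//B3LYP-D3(BJ)/def2-SVP in the gas phase, in free energy (low modes after Grimme, 1 M), above the separated molecules.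

What happens when the method changes and the structures stay? Keeping the structures of the saddle point and of the minima on both sides as B3LYP-D3(BJ)/def2-SVP gave them, the barrier in electronic energy above the separated molecules in the gas phase is 6.9 kcal/mol at B3LYP-D3(BJ)/def2-SVP, 12.3 kcal/mol at B3LYP-D3(BJ)/def2-TZVP, 10.1 kcal/mol at M06-2X/def2-TZVP, 6.9 kcal/mol at ωB97X-D/def2-SVP and 8.8 kcal/mol at ωB97M-V/def2-TZVP. Three of these levels can then be read against the level of the geometries. In the first comparison, set against B3LYP-D3(BJ)/def2-SVP, B3LYP-D3(BJ)/def2-TZVP//B3LYP-D3(BJ)/def2-SVP raises the barrier, counted from the separated molecules, by 5.4 kcal/mol; both barriers are in electronic energy in the gas phase. In the second, set against B3LYP-D3(BJ)/def2-SVP, M06-2X/def2-TZVP//B3LYP-D3(BJ)/def2-SVP raises the barrier, counted from the separated molecules, by 3.2 kcal/mol; both barriers are in electronic energy in the gas phase. In the third, set against B3LYP-D3(BJ)/def2-SVP, ωB97X-D/def2-SVP//B3LYP-D3(BJ)/def2-SVP moves the barrier, counted from the separated molecules, by 0.0 kcal/mol: the two values count as about the same; both barriers are in electronic energy in the gas phase.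

Four continuum models come last. For the first pair, going from the gas phase to a conductor-like polarizable continuum model of acetonitrile at B3LYP-D3(BJ)/def2-SVP, in electronic energy, moves the barrier, counted from the separated molecules, by 1.0 kcal/mol: the two values count as about the same, and going from the gas phase to the SMD (solvation model based on density) continuum model of acetonitrile at B3LYP-D3(BJ)/def2-SVP, in electronic energy, moves the barrier, counted from the separated molecules, by 0.4 kcal/mol: the two values count as about the same. For the second pair, going from the gas phase to a conductor-like polarizable continuum model of toluene at B3LYP-D3(BJ)/def2-SVP, in electronic energy, moves the barrier, counted from the separated molecules, by 0.6 kcal/mol: the two values count as about the same, and going from the gas phase to the SMD (solvation model based on density) continuum model of toluene at B3LYP-D3(BJ)/def2-SVP, in electronic energy, raises the barrier, counted from the separated molecules, by 1.4 kcal/mol.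

The path ends at the ring `C=C[C@H]1[C@@H](C#N)[C@@H](C#N)ON1C`. The step has a -14.8 kcal/mol reaction energy at ωB97M-V/def2-TZVP//B3LYP-D3(BJ)/def2-SVP in the gas phase, in electronic energy, between the minima at the two ends of the path. It also shows a -4.1 kcal/mol reaction energy at B3LYP-D3(BJ)/def2-SVP in the gas phase, in electronic energy, between the minima at the two ends of the path.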